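Student: Which number is the barrier of this step, when my notes hold several?

Tutor: Two bonds have to be made in `c1csc([C:8]#[N+:4][O-:2])c1.CS[C:3]#[C:5]C>>CS[c:3]1[o:2][n:4][c:8](-c2cccs2)[c:5]1C`: C8-C5 and O2-C3. No bond is drawn as breaking outright. C8-N4 and C5-C3, drawn triple in the two reactants, stand in the product inside a ring of five atoms, which also holds O2 and N4. The thiophene ring stays on C8, the methylthio group on C3 and the methyl group on C5. As drawn, from left to right, this step is a 1,3-dipolar cycloaddition of a nitrile oxide to an alkyne.

One saddle point lies on the way from these two molecules to that ring. How high is it? From where do we count? And what happens to the number when the method or the surroundings change?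

Before any number, we need the terms of the count: what follows is electronic energy at ωB97M-V/def2-TZVP on geometries from B3LYP-D3(BJ)/def2-SVP in the gas phase, with each barrier counted from the separated molecules, wherever nothing else is named. On those terms the step has a barrier of 16.0 kcal/mol above the separated molecules, in electronic energy at ωB97M-V/def2-TZVP//B3LYP-D3(BJ)/def2-SVP in the gas phase.

Now take the starting point. The two partners also form a complex, the minimum at the reactant end of the path, and that gives a second zero. Counted from it, the step has a barrier of 22.3 kcal/mol above the complex of the two partners, in electronic energy at ωB97M-V/def2-TZVP//B3LYP-D3(BJ)/def2-SVP in the gas phase. The gap between the two zeros can also be stated at the level of the geometries. Counted from the complex of the two partners the barrier in electronic energy at B3LYP-D3(BJ)/def2-SVP in the gas phase is 8.7 kcal/mol higher than counted from the separated molecules. The depth of the complex is no sharp number here: in a double-zeta basis close partners borrow each other's basis functions, and that lowers both the complex and the transition state by a few kcal/mol against the separated molecules.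

Next, keep the geometries and change only the level of theory. Side by side, the barrier in electronic energy above the separated molecules in the gas phase, always with the saddle point and the minima on both sides as optimised at B3LYP-D3(BJ)/def2-SVP, comes to 11.0 kcal/mol at B3LYP-D3(BJ)/def2-SVP, 13.5 kcal/mol at B3LYP-D3(BJ)/def2-TZVP, 16.6 kcal/mol at M06-2X/6-311+G(d,p), 15.5 kcal/mol at M06-2X/6-31G(d) and 16.0 kcal/mol at ωB97M-V/def2-TZVP. Read against the geometry's own level, in electronic energy in the gas phase, the change from B3LYP-D3(BJ)/def2-SVP to B3LYP-D3(BJ)/def2-TZVP//B3LYP-D3(BJ)/def2-SVP raises the barrier, counted from the separated molecules, by 2.5 kcal/mol. The same comparison runs for two other levels. In electronic energy in the gas phase, the change from B3LYP-D3(BJ)/def2-SVP to M06-2X/6-31G(d)//B3LYP-D3(BJ)/def2-SVP raises the barrier, counted from the separated molecules, by 4.5 kcal/mol, and in electronic energy in the gas phase, the change from B3LYP-D3(BJ)/def2-SVP to M06-2X/6-311+G(d,p)//B3LYP-D3(BJ)/def2-SVP raises the barrier, counted from the separated molecules, by 5.6 kcal/mol.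

The surroundings come last, with a continuum standing in for the solvent. Two models of one solvent appear here. Going from the gas phase to a conductor-like polarizable continuum model of acetonitrile at B3LYP-D3(BJ)/def2-SVP, in electronic energy, raises the barrier, counted from the separated molecules, by 1.9 kcal/mol, and going from the gas phase to the SMD (solvation model based on density) continuum model of acetonitrile at B3LYP-D3(BJ)/def2-SVP, in electronic energy, raises the barrier, counted from the separated molecules, by 2.3 kcal/mol. The same two kinds of model serve for a second solvent. Going from the gas phase to a conductor-like polarizable continuum model of toluene at B3LYP-D3(BJ)/def2-SVP, in electronic energy, raises the barrier, counted from the separated molecules, by 1.1 kcal/mol, and going from the gas phase to the SMD (solvation model based on density) continuum model of toluene at B3LYP-D3(BJ)/def2-SVP, in electronic energy, raises the barrier, counted from the separated molecules, by 2.2 kcal/mol.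

That leaves the place where the step leads, the ring itself. The path ends with a reaction energy that comes to -69.3 kcal/mol between the minima at the two ends of the path, in electronic energy at B3LYP-D3(BJ)/def2-SVP in the gas phase. The calculation also gives a reaction energy that comes to -76.4 kcal/mol between the minima at the two ends of the path, in electronic energy at ωB97M-V/def2-TZVP//B3LYP-D3(BJ)/def2-SVP in the gas phase.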